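A: The forecaster's first thought on `c1(cc2c(cc1)ncnc2Nc1cc(ccc1)C#C)S(=O)(=O)n1ccc(c1)/[CH:8]=[CH:1]/C(=O)NO.[CH:7]1C[CH:3]=[CH:5][CH:4]=1>>N(C(=O)[C@@H:1]1[C@@H:8](c2cn(S(=O)(=O)c3ccc4c(c(ncn4)Nc4cc(ccc4)C#C)c3)cc2)[C@@H:3]2[CH:5]=[CH:4][C@H:7]1C2)O` was that the hydroxamic acid carbonyl on C1 would activate the alkene. The forecaster had the drawings, the bonds that change, the method and the questions, and no number.

B: How strong did it think that acceptor was?

A: The forecaster reasoned that this carbonyl would be weaker than that of a ketone or an aldehyde, because its nitrogen would donate into it.

B: And the other end of the alkene?

A: The forecaster reasoned that the pyrrole ring on C8 would lose its conjugation with the alkene at the transition state, and that this would raise the barrier. It expected a disubstituted alkene to cost energy as well. It thought the sulfonyl group on the pyrrole nitrogen would reduce the ring's donor power and keep the alkene moderately electron-poor.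

B: What about the cyclopentadiene?

A: The forecaster reasoned that the locked ring would need little distortion. It expected dispersion contact with the large substrate to lower the electronic energy. The forecaster concluded with a single value for the barrier.

B: And the geometry?

A: The forecaster reasoned that the carbonyl would make C8 the more electrophilic end and favour earlier bonding at C8-C3. It thought the substituent on C8 would work against that by taking up room there. It reasoned as well that the pyrrole would stabilise partial positive or radical character on C8 if C1 bonded first. The forecaster concluded that these effects would partly cancel. It expected C8-C3 to be somewhat shorter than C1-C7 in the transition state.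

B: What comes out of the calculation?

A: The drawing shows a Diels-Alder reaction. A neural network potential named OrbMol v2 provided both energies and geometries. The potential stands in for ωB97M-V with def2-TZVPD. A small network trained on similar steps at the potential's target DFT level corrected both geometries and energies. Counting starts at the separated molecules, with gas-phase electronic energy. Between the two sides the calculation places a reaction energy that comes to -24.6 kcal/mol between the separated, relaxed molecules of the two sides.

B: How high is the climb?

A: The saddle point comes with an activation barrier of 15.0 kcal/mol. The blind guess of 15.0 kcal/mol for the barrier turned out right to the printed digit. The path started from a single initial conformer.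

B: Which bonds differ between the drawn sides?

A: In the product C8-C3 and C1-C7 are new bonds, C8-C1, C3-C5 and C4-C7 are single, and C5-C4 is double.

B: And at the transition state?

A: Wiberg bond orders and charges are from GFN2-xTB. The new bonds show a bond order of 0.35 for C8-C3 in the transition state and a bond order of 0.29 for C1-C7. Next comes a bond order of 1.41 for C8-C1. The cyclopentadiene part shows a bond order of 1.45 for C3-C5, a bond order of 1.40 for C5-C4 and a bond order of 1.47 for C4-C7.

B: Has charge moved between the two molecules?

A: The substrate has taken up electron density at the transition state, and the cyclopentadiene has given up electron density at the transition state.

B: And the distances of the new bonds?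

A: They stand at a C8-C3 distance of 1.57 Å at the path's product end and a C1-C7 distance of 1.57 Å at the path's end. One new bond shows a C8-C3 distance of 2.14 Å at the saddle point. The forecast of 2.17 Å for C8-C3 lay 0.03 Å too long. The other shows a C1-C7 separation of 2.24 Å at the saddle. The forecast of 2.28 Å for C1-C7 was 0.04 Å too long. The carbonyl group on the alkene lies under the diene (endo), and the other approach is not told here.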